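In `CCO[C@@H:6](C)[C:5](=O)[CH:2]=[N+:8]=[N-:4]>>CCO[C@@H:6](C)[CH:2]=[C:5]=O.[N:8]#[N:4]`, one bond has to be made and two have to be broken: C6 shifts from C5 to C2, where C6-C2 forms and C6-C5 breaks, and C2-N8 breaks, which sends N8 and N4 off as a free nitrogen molecule. The starting material is a ketone with a diazo group on one side of its carbonyl. C5 is the carbonyl carbon. Its neighbour on that side, C2, carries one hydrogen and holds the diazo group through N8, the inner nitrogen with the formal plus charge; N4 is the outer nitrogen with the formal minus charge. On the other side of C5 sits C6, a stereocentre carrying one hydrogen, a methyl group and an ethoxy group. The organic product is a ketene: C5-C2 rises to a double bond, and C5 now bears two double bonds, one to C2 and one to its oxygen, while C2 bears C6 and its hydrogen. In the nitrogen molecule, N8-N4 is drawn as a triple bond, where the starting material has it drawn double.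
For this reaction's class there is a card (the numbers of one class's reactions, counted together), made from 47 reactions that we computed ourselves; as drawn, each is a Wolff rearrangement; these reactions all start from a diazoketone whose carbonyl carbon is bound to a CH2 group or a saturated CH group. At ωB97M-V/def2-TZVP//B3LYP-D3(BJ)/def2-SVP in the gas phase, all energies are electronic; a barrier counts from the minimum at the reactant end of the path. The card's barriers have a median of 33.9 kcal/mol; eight of ten lie between 32.7 kcal/mol and 37.0 kcal/mol. The card checks itself: one member is left out and estimated by the median of the rest, and so each in turn; the mean miss is 1.4 kcal/mol, and for 81% of the members the estimate comes within two kcal/mol. Without this reaction in the count the card's median, its estimate, is 33.9 kcal/mol. 36.3 kcal/mol is the barrier from this reaction's own calculation. Of the card's barriers eight in ten fill a range, and this one lies inside it. By 2.4 kcal/mol the estimate is too low: a miss larger than the card's mean error, 1.4 kcal/mol. At the saddle point, eight of ten of the card's reactions show C6-C2 at 2.21 Å to 2.28 Å; estimate 2.24 Å, calculation 2.27 Å; eight of ten of the card's reactions show C6-C5 at 1.59 Å to 1.66 Å; estimate 1.61 Å, calculation 1.65 Å; eight of ten of the card's reactions show C2-N8 at 2.09 Å to 2.22 Å; estimate 2.16 Å, calculation 2.06 Å.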